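The bonds that have to be made and broken in this step carry the atom labels of the reaction `C[N+:7]([C-:8](c1ccncc1)[CH:1]=[CH2:5])=[CH2:2]>>C[N:7]1[C:8](c2ccncc2)=[CH:1][CH2:5][CH2:2]1`. The step drawn here, read from left to right, is a 1,5-electrocyclisation of a C-vinyl azomethine ylide. The reactant is an open chain of five atoms, running C2, N7, C8, C1, C5, and the two ends of that chain are both methylene carbons. C2 is doubly bonded to N7, which bears the formal positive charge and a methyl group. C8 bears the formal negative charge and a pyridine ring, attached through the ring carbon para to the ring nitrogen. The two formal charges cancel, so the reactant is neutral overall. C1 carries one hydrogen and is doubly bonded to C5. The new bond is C2-C5, which joins the two ends of the chain. No bond breaks as drawn: the other three changes are changes of order along the chain. N7-C2 drops to a single bond, C1-C5 drops to a single bond, and C8-C1 rises to a double bond. The methyl group on N7 and the pyridine ring on C8 are the same on both sides of the arrow, and the pyridine nitrogen lies outside the chain. The product, `C[N:7]1[CH2:2][CH2:5][CH:1]=[C:8]1c1ccncc1`, is a five-membered ring of N7, C8, C1, C5 and C2 with no formal charges; its one ring double bond lies between C8 and C1, and C5 and C2 are now two adjacent methylene carbons. The geometries come from B3LYP-D3(BJ)/def2-SVP; the barriers, electronic energies in the gas phase, count from the reactant at its lowest located minimum. This step's barrier is 11.3 kcal/mol at M06-2X/def2-TZVP and 9.1 kcal/mol at ωB97M-V/def2-TZVP: it moves by -2.2 kcal/mol. Among the 49 steps of its class computed alike the median move is -1.7 kcal/mol; between -2.4 kcal/mol and -1.4 kcal/mol lie eight of ten: this step lies inside that span. In eight of ten or more of these steps the class's median, added to the barrier at M06-2X/def2-TZVP, gave the barrier at ωB97M-V/def2-TZVP to within 0.7 kcal/mol: on a next step of the class computed alike allow for that much. For this step the sum is 9.6 kcal/mol and the barrier at ωB97M-V/def2-TZVP 9.1 kcal/mol: 0.5 kcal/mol apart, within the allowance; without the median added the miss is 2.2 kcal/mol; this step is itself among the 49 steps counted.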